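`N#CC[N:6]=[N+:9]=[N-:7].C[C:3]#[C:2]c1ccc(Br)cc1`

One group changes between these two reactions, and it sits on C2 of the alkyne. In one member C2 carries a 4-bromophenyl group, which puts a ring carbon directly on C2. In the other it carries a (methoxycarbonyl)methyl group, which puts a methylene carbon on C2, with the ester one atom out. One reaction, as drawn, is `N#CC[N:6]=[N+:9]=[N-:7].C[C:3]#[C:2]c1ccc(Br)cc1>>C[c:3]1[n:6](CC#N)[n:9][n:7][c:2]1-c1ccc(Br)cc1`, and the other is `N#CC[N:6]=[N+:9]=[N-:7].COC(=O)C[C:2]#[C:3]C>>COC(=O)C[c:2]1[n:7][n:9][n:6](CC#N)[c:3]1C`. Both use the same azide, `N#CC[N:6]=[N+:9]=[N-:7]`, and both alkynes keep a methyl group on C3. In each reaction N6-C3 forms and N7-C2 forms in the same step, and the triple bond between C2 and C3 ends up in the new triazole ring. The changed group therefore stands right on an atom that gains a bond, and C3, the atom next to it, gains the other carbon-nitrogen bond.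

For anyone planning both reactions, a few things are open. What does this swap do to the barrier? Does the bond at the changed carbon behave differently from the one at its neighbour? How evenly do the two new bonds grow? Where does each reaction end up?

The setting, unless another is named: electronic energy, ωB97M-V/def2-TZVP//B3LYP-D3(BJ)/def2-SVP, the gas phase, with a barrier measured from the complex of the two partners. In the calculation, going from the (methoxycarbonyl)methyl member to the 4-bromophenyl member raises the barrier in electronic energy above the complex of the two partners at ωB97M-V/def2-TZVP//B3LYP-D3(BJ)/def2-SVP in the gas phase by 2.3 kcal/mol, from 23.2 kcal/mol to 25.5 kcal/mol.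

Now the transition states, one bond at a time. By bond order is meant the Wiberg bond order in the IAO basis, at B3LYP-D3(BJ)/def2-SVP. The bond to ask about is N7-C2, on the carbon that carries the changed group, and then N6-C3 on its neighbour. The two members are about the same in the mean share of their change in bond order that the two forming bonds have made, the share of its change in bond order that N6-C3 has made and the share of its change in bond order that N7-C2 has made, all at the transition state. Within each member, how do the two bonds stand against each other? At the transition state of the 4-bromophenyl member, N7-C2 and N6-C3 are about equally far along, and N7-C2 and N6-C3 are about equally far along at the transition state of the (methoxycarbonyl)methyl member. And where on the path do these structures lie? The transition state is early in both members.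

The balance between the two new bonds has a number of its own. For that balance, the synchronicity at the transition state of the 4-bromophenyl member, 0.97, is larger than that at the transition state of the (methoxycarbonyl)methyl member, 0.87.

Next comes the end of the path. As computed for the step as a whole, the reaction energy in electronic energy between the minima at the two ends of the path at ωB97M-V/def2-TZVP//B3LYP-D3(BJ)/def2-SVP in the gas phase for the 4-bromophenyl member, -67.9 kcal/mol, is higher than that for the (methoxycarbonyl)methyl member, -71.1 kcal/mol.

How far does the barrier difference hang on the method? The 4-bromophenyl member shows a barrier for the 4-bromophenyl member of 22.1 kcal/mol in electronic energy above the complex of the two partners at B3LYP-D3(BJ)/def2-SVP in the gas phase. The (methoxycarbonyl)methyl member shows a barrier for the (methoxycarbonyl)methyl member of 18.9 kcal/mol in electronic energy above the complex of the two partners at B3LYP-D3(BJ)/def2-SVP in the gas phase.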